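The forecaster could see the structures and the bonds that change, and it could see no number from any calculation. The reaction as drawn was this: `CC1(C)c2c(cc(c([C:1]([c:2]3ccc(C(=O)O)cc3)=[CH2:9])c2)C(C)C)C(CC1)(C)C.C1CCC[CH:4]C1>>c1cc(cc[c:2]1[C:1](c1cc2C(C)(C)CCC(C)(c2cc1C(C)C)C)[CH2:9][CH:4]1CCCCC1)C(O)=O`

The step is an addition of a carbon radical at the methylene end of a vinyl arene.

What do the drawings say? C9 is the methylene end of the substrate, and C1 carries two aryl rings. The ring through C2 bears the carboxylic acid group, and the other ring bears an isopropyl group. C4 is the radical carbon of the cyclohexyl radical. C9-C4 forms and C9-C1 becomes single. In the product the unpaired electron is drawn on C1.

What shape of transition state should follow from that? The forecaster reasoned that a sigma bond would replace a pi bond. It reasoned that the radical on C1 would be delocalised. It concluded that the step should be strongly exothermic. It inferred an early transition state with a long forming bond C9-C4.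

How high should the barrier be? The forecaster thought that the carboxylic acid group would suit the cyclohexyl radical through a polar stabilisation. It judged that the groups around C1 would do little to impede attack at C9. It argued that the attraction between the partners would be partly lost or reorganised at the saddle point. That loss should enlarge the electronic barrier. The soft modes between the partners should stiffen too, and that stiffening should add a further penalty in free energy. The forecaster concluded with one value for the barrier and one for C9-C4.

Barriers count from the complex of both partners, in gas-phase free energy (1 atm, 298 K, Grimme's treatment of low modes). The neural network potential OrbMol v2 yielded both energies and geometries.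

How high does the barrier lie, then? The calculation arrives at a barrier of 6.1 kcal/mol. The blind forecast of 7.0 kcal/mol for the barrier lies 0.9 kcal/mol over the calculated value. Just one starting arrangement and conformer of the partners was followed.

And the energy of the whole step? The computed figure is a reaction energy that comes to -27.3 kcal/mol from one end of the path to the other.

What do the bonds look like in the two stable structures? The substrate shows a C9-C1 length of 1.33 Å in the path's first minimum, with C1-C2 at 1.49 Å at the path's reactant end. The radical product has a C9-C1 separation of 1.50 Å in the path's last minimum, with C1-C2 at 1.41 Å at the product end of the path and C9-C4 measuring 1.54 Å at the product end of the path.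

How long are the three bonds at the transition state? The computed structure shows C9-C1 of length 1.36 Å in the transition state and C1-C2 measuring 1.47 Å in the transition state, beside C9-C4 at 2.33 Å at the saddle point. The forecast of 2.35 Å for C9-C4 is 0.02 Å longer than the calculated value. The potential mimics ωB97M-V in def2-TZVPD.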